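Start with the drawing: `Fc1ccc([C:4]#[N+:1][O-:6])cc1.FC(F)(F)[C:2]#[CH:8]>>Fc1ccc(-[c:4]2[n:1][o:6][c:2](C(F)(F)F)[cH:8]2)cc1`. The aryl nitrile oxide `[O-:6][N+:1]#[C:4]c1ccc(F)cc1` carries its fluorophenyl ring on C4. C4 is triple-bonded to N1, which has the formal plus charge, and O6 on the end of N1 has the formal minus charge. The alkyne `[CH:8]#[C:2]C(F)(F)F` has a bare hydrogen on C8 and the trifluoromethyl group on C2. Two bonds form, C4-C8 and O6-C2, and nothing is drawn as breaking. The product `Fc1ccc(-[c:4]2[cH:8][c:2](C(F)(F)F)[o:6][n:1]2)cc1` is a five-membered ring with the group next to the ring oxygen. The other member swaps that group for methylthio, and its alkyne is `[CH:8]#[C:2]SC`. Everything else stays as drawn. The change sits directly on C2, an atom that gains a bond.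

The forecaster reasoned that the dipole would feed electrons from its filled orbital into the empty orbital of the alkyne. The trifluoromethyl group should pull density through its bonds, and that should lower the empty orbital and leave the terminal carbon well matched to the dipole carbon, a pairing that the forecaster probably had wrong, since the nucleophilic end of a nitrile oxide is the oxygen. The methylthio group was expected to donate a lone pair into the triple bond and push density onto the terminal carbon, which the forecaster mistakenly thought would work against the bond to the dipole carbon, when that end of the dipole is electrophilic and favours an electron-rich partner. Sulfur would also have to give up some conjugation on bending the alkyne. The forecaster concluded that the trifluoromethyl member would have the lower barrier, and it guessed a figure for the gap.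

The level is ωB97M-V/def2-TZVP//B3LYP-D3(BJ)/def2-SVP in the gas phase, the energies are given in electronic energy and a barrier is counted from the separated molecules, unless something else is named. On the order of the two barriers, the blind forecast that the trifluoromethyl member would have the lower barrier holds: the barrier in electronic energy above the separated molecules at ωB97M-V/def2-TZVP//B3LYP-D3(BJ)/def2-SVP in the gas phase for the methylthio member, 15.2 kcal/mol, is higher than that for the trifluoromethyl member, 12.6 kcal/mol. As for the size of the gap, the blind forecast of 2.0 kcal/mol for the gap by which the trifluoromethyl member would lie below the other, both barriers taken in electronic energy above the separated molecules at ωB97M-V/def2-TZVP//B3LYP-D3(BJ)/def2-SVP in the gas phase, came out 0.6 kcal/mol too small, which counts as a hit. In the calculation, the barrier in electronic energy above the separated molecules at ωB97M-V/def2-TZVP//B3LYP-D3(BJ)/def2-SVP in the gas phase of the methylthio member lies 2.6 kcal/mol above that of the trifluoromethyl member.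

Now the transition states, one bond at a time. The group sits on C2. The bond to ask about at once is O6-C2, the one that closes onto that carbon. In the optimised structures, O6-C2 at the transition state of the trifluoromethyl member, 2.29 Å, is shorter than that bond at the transition state of the methylthio member, 2.82 Å. Then comes the other new bond, at the terminal carbon: C4-C8 at the transition state of the trifluoromethyl member, 2.23 Å, is longer than that bond at the transition state of the methylthio member, 2.11 Å.

How far have the two bonds come at this point? Here the bond orders are of Wiberg's kind, in the IAO basis, at B3LYP-D3(BJ)/def2-SVP. On that measure, the mean share of their change in bond order that the two forming bonds have made at the transition state of the trifluoromethyl member, 19%, and that at the transition state of the methylthio member, 18%, are about the same. Along the path, the transition state is early in both members. As for how evenly the two bonds change, the synchronicity at the transition state of the methylthio member, 0.61, is smaller than that at the transition state of the trifluoromethyl member, 0.88. For where the step ends, the reaction energy in electronic energy between the separate, relaxed molecules of the two sides at ωB97M-V/def2-TZVP//B3LYP-D3(BJ)/def2-SVP in the gas phase for the methylthio member, -84.7 kcal/mol, is higher than that for the trifluoromethyl member, -86.7 kcal/mol. For comparison, the barrier in electronic energy above the separated molecules at B3LYP-D3(BJ)/def2-SVP in the gas phase for the trifluoromethyl member, 9.0 kcal/mol, and that for the methylthio member, 8.6 kcal/mol, are about the same.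

Does the C4-C8 distance at the transition state go along with the barrier here?

In this pair the lower barrier in electronic energy above the separated molecules at ωB97M-V/def2-TZVP//B3LYP-D3(BJ)/def2-SVP in the gas phase goes with the longer C4-C8 distance at the transition state.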